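Notes to self on a double shift. Groups as drawn in `C[O:2][C@@H:7](C)[C:4](C)(C)[CH2:1]N>>C[O:2][C:4](C)(C)[C@@H:7](C)[CH2:1]N`: on the left C7 carries the methoxy oxygen O2, a methyl group and a hydrogen, and C4 next to it carries two methyl groups and C1, a methylene end with the amino group attached. On the right O2 sits on C4 and C1 sits on C7; the two methyl groups stay on C4 and the methyl group stays on C7.

Four bonds are involved. C4-C1 breaks and C7-O2 breaks. C7-C1 forms and C4-O2 forms. The reacting atoms form a ring of four atoms at the transition state.

From these structures alone the forecaster reasoned that both groups would cross through a single transition state. It reasoned that an oxygen would bridge two carbons more readily than a carbon would, because the lone pair of O2 could span both. The forecaster expected O2 to take the lead, with C7-O2 lengthening and O2 bridging toward C4 before C1 had moved appreciably. It expected C7-C1 to form in a carbon shift that would come second, so the path should run in two stages through one saddle. The forecaster judged the reaction roughly thermoneutral, so the transition state should lie near the middle of the path. The forecaster thought a closed-shell double shift would be costly. The bridging oxygen should lower the barrier somewhat, and the methyl groups should raise it.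

Now the calculation. What follows is electronic energy at B3LYP-D3(BJ)/def2-SVP in the gas phase wherever nothing else is named, with each barrier counted from the minimum at the reactant end of the path. The bond orders are of Wiberg's kind, in the IAO basis and the charges are IAO charges.

For C4-C1 and C7-O2, the bonds that break, at 23% of the stretch of the path in which the bonds change the electronic energy at B3LYP-D3(BJ)/def2-SVP in the gas phase is 64.3 kcal/mol above the minimum at the reactant end of the path, with C7-C1 at 2.43 Å (bond order 0.06), C4-O2 at 2.48 Å (0.02), C4-C1 at 2.02 Å (0.67), C7-O2 at 1.98 Å (0.59).

Where does the transition state lie? The transition state lies at 48% of the stretch of the path in which the bonds change. The blind forecast that the transition state would be central holds: the four forming and breaking bonds have made 50% of their change in bond order at the transition state, on average: by that measure (under 40% early, over 60% late) it is central; where it lies on the way, in per cent of the stretch, is another measure.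

How high is the saddle? The calculation gives a barrier in electronic energy above the minimum at the reactant end of the path at ωB97M-V/def2-TZVP//B3LYP-D3(BJ)/def2-SVP in the gas phase that comes to 95.0 kcal/mol. The path itself carries a barrier in electronic energy above the minimum at the reactant end of the path at B3LYP-D3(BJ)/def2-SVP in the gas phase that comes to 87.1 kcal/mol. The blind forecast of 58.0 kcal/mol for the barrier in electronic energy above the minimum at the reactant end of the path at B3LYP-D3(BJ)/def2-SVP in the gas phase came out 29.1 kcal/mol too low.

Do the bonds change together or one after the other? The blind forecast that C7-O2 would change before C7-C1 along the path holds: along the path C7-C1 lags behind C7-O2. At the transition state, C7-C1 is less advanced than C7-O2. For the carbon-oxygen bonds, C7-O2 reaches half of its change at 30% of the stretch of the path in which the bonds change and C4-O2 reaches half of its change at 69% of that stretch. For the carbon-carbon bonds, C4-C1 reaches half of its change at 36% of that stretch and C7-C1 reaches half of its change at 57% of that stretch. The guess that O2 would bridge toward C4 before C1 had moved appreciably does not hold: along the path C4-O2 lags behind both C4-C1 and C7-C1.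

What about the shape of the path? The blind forecast that the path would run in two stages does not hold: the path runs in one stage.

Looking at the new bonds C7-C1 and C4-O2, at 98% of the stretch of the path in which the bonds change the electronic energy at B3LYP-D3(BJ)/def2-SVP in the gas phase is 28.7 kcal/mol above the minimum at the reactant end of the path, with C7-C1 at 1.61 Å (bond order 0.94), C4-O2 at 1.79 Å (0.77), C4-C1 at 2.52 Å (0.01), C7-O2 at 2.54 Å (0.01). The point at 98% of that stretch is not the path's end: its energy stands 30.0 kcal/mol above the minimum at the product end of the path. The step comes with a reaction energy of -1.3 kcal/mol in electronic energy between the minima at the two ends of the path at B3LYP-D3(BJ)/def2-SVP in the gas phase.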